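Take `C[c:9]1[n:8][n:7][n:6](-c2ccc(C(F)F)cc2)[n:3]1>>C[C:9]#[N+:3][N-:6]c1ccc(C(F)F)cc1.[N:8]#[N:7]`: C9-N8 and N6-N7 have to break, and C9-N3 and N7-N8 become triple bonds. Nothing new has to be joined, as the atoms of each of these two pairs are already neighbours in the ring.

I like to walk round such a ring with a pencil, atom by atom. It has five atoms, one carbon and four nitrogens. C9 carries the methyl group and stands between N8 and N3. N8 is joined to N7, N7 to N6, and N6, which carries the aryl ring, is joined to N3. The aryl ring bears a difluoromethyl group at the position para to N6.

Both bonds that break are ring bonds, and they flank the N7-N8 pair: C9-N8 at the N8 end and N6-N7 at the N7 end. Cut the ring at those two places and it comes apart into two fragments. N7 and N8 leave as dinitrogen, with their bond drawn triple. The other fragment is a chain of C9, N3 and N6, with the methyl group at one end and the aryl ring at the other. In that chain C9-N3 is drawn triple, N3 bears a formal plus charge and N6 a formal minus charge, while the reactant as drawn bears no formal charges at all. The methyl group, the aryl ring and the difluoromethyl group all come through with their own bonds untouched. Every atom of the reactant turns up in one of the two products, so one molecule gives two and nothing else is needed.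

How high is the barrier for this ring opening?

No structure was relaxed in a solvent: each number there rests on single points at the gas-phase geometries and is set against the gas phase; energies are electronic, at B3LYP-D3(BJ)/def2-SVP, the barrier counted from the minimum at the reactant end of the path; 0.5 kcal/mol or less counts as about the same.

The calculation assigns this ring opening a barrier of 38.1 kcal/mol in the gas phase.

In acetonitrile the conductor-like model raises the barrier by 1.0 kcal/mol and SMD raises it by 1.7 kcal/mol.

In toluene the conductor-like model raises the barrier by 0.6 kcal/mol and SMD raises it by 1.3 kcal/mol.

Between the two solvents in the conductor-like model the barrier differs by 0.4 kcal/mol, which counts as about the same.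

By charge is meant the IAO charge.

The labelled atoms are the ring atoms as drawn, C9, N8, N7, N6 and N3: at them C9-N8 and N6-N7 break, and C9-N3 and N7-N8 become the triple bonds of the products.

The labelled atoms bear 0.50 e less charge, whatever its sign, at the transition state than at the reactant end of the path.

In every 100 steps computed alike whose labelled atoms bear over 0.10 e less charge, signs aside, at the transition state, acetonitrile in the conductor-like model lowers the barrier in 30, raises it in 35 and leaves it about the same in 35: this step belongs to the 35 with the higher barrier; in SMD acetonitrile raises this step's barrier.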